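We start with what is drawn on the board: `C=CC[N:8]=[N+:6]=[N-:1].Fc1ccccc1[C:4]#[CH:5]>>C=CC[n:8]1[n:6][n:1][cH:5][c:4]1-c1ccccc1F`. An allyl group sits on N8 at one end of the nitrogen chain, and N1 stands bare at the other end. Across from them, C4 bears an aryl ring with a fluorine ortho to the alkyne, and C5 carries one hydrogen. Partner A is `C=CC[N:8]=[N+:6]=[N-:1]`, which bears N1, N6 and N8, and partner B is `[CH:5]#[C:4]c1ccccc1F`, which bears C4 and C5. As drawn, from left to right, this step is a 1,3-dipolar cycloaddition of an azide to an alkyne.

Two bonds have to form, N8-C4 and N1-C5. The product carries a five-membered ring, and the allyl group and the aryl ring end up on neighbouring ring atoms.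

Let us bring in a forecaster who has seen only these structures. The forecaster reasoned that the allyl group and the aryl ring would meet across the forming N8-C4 bond, and it expected that meeting to make the barrier harder to climb. The forecaster reasoned that C5 would be the more electron-poor end of the alkyne, and it mistook N1 for the nucleophilic end of the azide, which is in fact the substituted nitrogen, N8. The forecaster concluded that N1-C5 would be further along than N8-C4. One would expect N1-C5 to be the shorter of the two forming bonds at the saddle point, with N8-C4 the longer.

Now we go to the saddle point itself. The optimised structure has N8-C4 at 2.22 Å and N1-C5 at 2.14 Å at the transition state. For the end that carries the allyl group, the forecast of 2.30 Å for N8-C4 was 0.08 Å too long, which counts as a hit. The forecast of 2.17 Å for N1-C5 was 0.03 Å too long, which counts as a hit. For comparison, the finished ring has N8-C4 measuring 1.37 Å at the product end of the path and N1-C5 measuring 1.36 Å.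

How far has each bond come? Here by bond order is meant the Wiberg bond order in the IAO basis, by charge the IAO charge, at B3LYP-D3(BJ)/def2-SVP. The saddle point has a bond order of 0.25 for N8-C4 at the transition state and a bond order of 0.33 for N1-C5. Of the bonds already in place, we read a bond order of 1.47 for N8-N6, a bond order of 2.11 for N6-N1 and a bond order of 2.50 for C4-C5. On average the two forming bonds stand at 22% of their change in bond order. The two forming bonds share a synchronicity of 0.91 at the transition state. On the balance between them, the blind forecast that N1-C5 would be further along than N8-C4 at the transition state does not hold: N1-C5 and N8-C4 are about equally far along at the transition state. Along the path the bonds change in one stage, and this is an early transition state.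

So we can turn to energies. For what comes now, energies are given in electronic energy at ωB97M-V/def2-TZVP//B3LYP-D3(BJ)/def2-SVP in the gas phase and a barrier is counted from the separated molecules, unless something else is named. How high is the climb? The calculation gives a barrier of 18.5 kcal/mol above the separated molecules, in electronic energy at ωB97M-V/def2-TZVP//B3LYP-D3(BJ)/def2-SVP in the gas phase. The blind forecast of 27.0 kcal/mol for the barrier in electronic energy above the separated molecules at ωB97M-V/def2-TZVP//B3LYP-D3(BJ)/def2-SVP in the gas phase was 8.5 kcal/mol too high.

What does it cost to bend each partner into shape, and what comes back? The 20.1 kcal/mol of electronic energy to distort partner A, the 8.1 kcal/mol of electronic energy to distort partner B and the electronic interaction energy of -15.6 kcal/mol between them add up to the barrier of 12.6 kcal/mol in electronic energy above the separated molecules at B3LYP-D3(BJ)/def2-SVP in the gas phase.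

Where does the step end? The ring closes with a -75.3 kcal/mol reaction energy between the separate, relaxed molecules of the two sides, in electronic energy at ωB97M-V/def2-TZVP//B3LYP-D3(BJ)/def2-SVP in the gas phase.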